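`C[N+:9](C)(C)[N-:7][C:8](=[O:4])[c:6]1cccnc1`

What is the barrier of this rearrangement, counted in each way the calculation allows, and where does the step lead?

N7 carries a formal negative charge and is bonded to N9, a formally positive nitrogen bearing three methyl groups. On its other side N7 is bonded to C8, a carbonyl carbon with O4 as its oxygen, and C8 holds the pyridine ring through the ring carbon C6. The reaction as drawn is `C[N+:9](C)(C)[N-:7][C:8](=[O:4])[c:6]1cccnc1>>C[N:9](C)C.c1cnc[c:6]([N:7]=[C:8]=[O:4])c1`. As drawn, from left to right, this step is a Curtius-type rearrangement of an N-acyl aminimide, the carbon group passing from the acyl carbon to nitrogen as the tertiary amine leaves. In this one step C6-N7 forms, C6-C8 breaks, N7-N9 breaks, and C8-N7 rises to a double bond.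

From the structures one would expect one transition state with the ring bridging C8 and N7 and with a stretched nitrogen-nitrogen bond. The forecaster reasoned that a neutral amine should be a good leaving group from a formally positive nitrogen and should help lower the barrier. The forecaster judged that the pyridine ring should migrate reasonably well but that it should do so slightly less well than a plain phenyl ring. The forecaster argued that delocalising the charge on N7 into the carbonyl should stabilise the reactant and keep the barrier from being very low. For the overall change the forecaster pictured a weak nitrogen-nitrogen bond traded for two neutral closed-shell molecules. The forecaster concluded that the new carbon-nitrogen double bond should make up for the broken aryl-carbonyl bond and that the step should be clearly downhill.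

Any height needs a convention. Barriers are counted from the reactant at its lowest located minimum; unless something else is named they are given in electronic energy, in the gas phase, at ωB97M-V/def2-TZVP//B3LYP-D3(BJ)/def2-SVP. The calculation gives a barrier of 39.9 kcal/mol in electronic energy above the reactant at its lowest located minimum at ωB97M-V/def2-TZVP//B3LYP-D3(BJ)/def2-SVP in the gas phase. On the height of the climb, the blind forecast of 32.0 kcal/mol for the barrier in electronic energy above the reactant at its lowest located minimum at ωB97M-V/def2-TZVP//B3LYP-D3(BJ)/def2-SVP in the gas phase came out 7.9 kcal/mol too low.

The end of the path offers a starting point of its own. From there the same saddle point carries a barrier of 39.9 kcal/mol in electronic energy above the minimum at the reactant end of the path at ωB97M-V/def2-TZVP//B3LYP-D3(BJ)/def2-SVP in the gas phase.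

The level of theory is the next thing to vary. On the geometries optimised at B3LYP-D3(BJ)/def2-SVP, the saddle point's and those of the minima on both sides, the barrier in electronic energy above the reactant at its lowest located minimum in the gas phase comes to 36.2 kcal/mol at B3LYP-D3(BJ)/def2-SVP, 33.1 kcal/mol at B3LYP-D3(BJ)/def2-TZVP, 39.9 kcal/mol at PBE0-D3(BJ)/def2-SVP and 39.9 kcal/mol at ωB97M-V/def2-TZVP. Two comparisons start from the level of the geometries. Going from B3LYP-D3(BJ)/def2-SVP to B3LYP-D3(BJ)/def2-TZVP//B3LYP-D3(BJ)/def2-SVP, in electronic energy in the gas phase, lowers the barrier, counted from the reactant at its lowest located minimum, by 3.1 kcal/mol. As the second comparison, going from B3LYP-D3(BJ)/def2-SVP to PBE0-D3(BJ)/def2-SVP//B3LYP-D3(BJ)/def2-SVP, in electronic energy in the gas phase, raises the barrier, counted from the reactant at its lowest located minimum, by 3.7 kcal/mol.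

What remains is where the step leads. The path ends with a -21.6 kcal/mol reaction energy in electronic energy between the minima at the two ends of the path at ωB97M-V/def2-TZVP//B3LYP-D3(BJ)/def2-SVP in the gas phase. Beside it stands a -26.7 kcal/mol reaction energy in electronic energy between the minima at the two ends of the path at B3LYP-D3(BJ)/def2-SVP in the gas phase. The full separation gives a -13.9 kcal/mol reaction energy in electronic energy between the separate, relaxed molecules of the two sides at ωB97M-V/def2-TZVP//B3LYP-D3(BJ)/def2-SVP in the gas phase. The blind forecast of -20.0 kcal/mol for the reaction energy in electronic energy between the separate, relaxed molecules of the two sides at ωB97M-V/def2-TZVP//B3LYP-D3(BJ)/def2-SVP in the gas phase came out 6.1 kcal/mol too low.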